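`C[C@@H:9]1[CH:1]=[C:3](C(F)(F)F)[CH2:7][C:8](=O)[O:2]1>>C/[CH:9]=[CH:1]/[C:3](C(F)(F)F)=[CH2:7].O=[C:8]=[O:2]`

`C[C@@H:9]1[CH:1]=[C:3](Br)[CH2:7][C:8](=O)[O:2]1>>C/[CH:9]=[CH:1]/[C:3](Br)=[CH2:7].O=[C:8]=[O:2]`

The two reactions drawn here belong to one class: read from left to right, each is a retro-hetero-Diels-Alder loss of carbon dioxide from a 3,6-dihydro-2-pyranone to a diene.

The trifluoromethyl member and the bromo member share one frame: a six-membered ring that holds one oxygen atom, a carbonyl group and one carbon-carbon double bond, with a methyl group on its stereocentre. Round the ring the atoms run O2, C9, C1, C3, C7, C8 and back to O2; C9 carries the methyl group, C1 and C3 share the double bond, C7 is a methylene carbon and C8 is the carbonyl carbon. In both reactions two bonds break, C7-C8 and C9-O2. Along with this, C7-C3 rises to a double bond, C1-C9 rises to a double bond, C3-C1 drops to a single bond, and O2-C8 rises to a double bond. The one change sits on C3, which bears a trifluoromethyl group in the trifluoromethyl member and a bromine atom in the bromo member. C3 is an end of neither breaking bond; it stands next to C7, which loses its bond to C8. Each reaction gives two molecules: carbon dioxide, which holds C8 and O2, and a diene built on the chain C7, C3, C1, C9, with the methyl group on C9 and the varied group on C3.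

Each structure is optimised at B3LYP-D3(BJ)/def2-SVP, and the harmonic frequencies are computed on it at the same level; both members' barriers are counted from the reactant at its lowest located minimum; no lower barrier is named where the two lie within 1.0 kcal/mol; all barriers here come from one level, B3LYP-D3(BJ)/def2-SVP, in the gas phase; a free energy here means 298.15 K and an ideal gas at 1 atm for every molecule.

In electronic energy, the trifluoromethyl member has a barrier of 38.8 kcal/mol and the bromo member one of 35.2 kcal/mol: the bromo member has the lower one, by 3.6 kcal/mol.

The trifluoromethyl member comes to a barrier of 35.9 kcal/mol in free energy, the bromo member to one of 32.9 kcal/mol: the bromo member has the lower one, by 3.0 kcal/mol.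

The change from electronic energy to free energy moves the trifluoromethyl member's barrier by -2.9 kcal/mol and the bromo member's by -2.3 kcal/mol; taken as the bromo member's barrier less the trifluoromethyl member's, the gap is -3.6 kcal/mol in electronic energy and -3.0 kcal/mol in free energy, a move of 0.6 kcal/mol.

Across 387 counted pairs of 306 reactions in this class, 2.1 kcal/mol is the median size of a barrier's move and 0.5 kcal/mol that of a gap's; eight of ten gaps move by 1.1 kcal/mol or less; the order that is called in electronic energy, in 267 pairs, stands in free energy in 242, is turned round in 1 and is too close to call in 24; the count holds this pair too.

With a further pair of the class in view, the gap in free energy is estimated as the gap in electronic energy, plus or minus 1.1 kcal/mol in eight cases of ten; a barrier by itself moves by 2.1 kcal/mol in the median, at least twice as far as a gap (0.5 kcal/mol); these numbers leave aside how near the harmonic treatment comes to the truth.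

Here the gap moves by 0.6 kcal/mol and so lies within the 1.1 kcal/mol that eight of ten keep; and the order stands: the lower barrier is the bromo member's in electronic energy and in free energy.

How often such an estimate holds was counted on some computed cases of the class; for further cases it may hold less often.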